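What has to be made and broken, bond by bond, in this reaction: `O=c1o[c:3](-c2ccccc2)[cH:7][cH:2][cH:6]1.[CH:1]#[CH:5]>>O=C1O[C@@:3]2(c3ccccc3)[CH:7]=[CH:2][C@@H:6]1[CH:1]=[CH:5]2`?

The step drawn here, read from left to right, is a Diels-Alder reaction of a 2-pyrone with an alkyne.

Two bonds have to be made, C6-C1 and C3-C5, and each joins one end of the alkyne to a carbon of the pyrone ring. No bond has to break outright: the other four changes are changes of order. C6-C2 drops to a single bond, and so does C7-C3. C2-C7 rises to a double bond. C1-C5, the triple bond of the alkyne, becomes a double bond.

Now the two molecules that carry these atoms. The pyrone is a six-membered ring of five carbons and one oxygen. Going round from the ring oxygen you meet C3, C7, C2, C6 and then the carbonyl carbon, which closes back onto that oxygen. The four carbons C3, C7, C2 and C6 make up the diene, and its two ends, C3 and C6, are the atoms that take the new bonds. These two ends carry different things. C3 stands next to the ring oxygen, bears the phenyl group and has no hydrogen. C6 bears one hydrogen and stands next to the carbonyl carbon. C7 and C2 each bear one hydrogen. The alkyne is bare: two carbons, C1 and C5, with one hydrogen each and no substituent.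

In the product, C3 and C6 are bridgeheads linked by three bridges of two atoms each: C7 and C2, C1 and C5, and the ring oxygen with the carbonyl carbon. The new ring, six carbons, runs C3, C7, C2, C6, C1, C5. C3 now bears the ring oxygen, the phenyl group, C7 and C5; C6 bears its hydrogen, the carbonyl carbon, C2 and C1.

Both barriers count from the separated molecules, at B3LYP-D3(BJ)/def2-SVP in the gas phase, with geometries and harmonic frequencies of that level; in this class two molecules meet at the saddle point.

Zero-point energy is what a molecule's vibrations keep at absolute zero; a barrier takes in its change from starting point to saddle point.

This reaction's barrier: 19.8 kcal/mol in electronic energy, 20.7 kcal/mol with zero-point energy; the correction is +0.9 kcal/mol.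

Four in five of 157 counted reactions of the class show a correction from +0.5 kcal/mol to +1.0 kcal/mol, median +0.7 kcal/mol.

Adding 0.7 kcal/mol to the electronic barrier of each of these reactions gave the one with zero-point energy to within 0.3 kcal/mol in at least four cases in five: the margin to keep.

Here: 19.8 kcal/mol plus 0.7 kcal/mol makes 20.5 kcal/mol, against 20.7 kcal/mol computed: 0.2 kcal/mol apart, inside the margin.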